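Groups at the reacting atoms, as drawn in `C=CC[N+:6](=[CH2:7])[O-:3].C1[CH:9]=[CH:1]1>>C=CC[N:6]1[CH2:7][C@@H:9]2C[C@@H:1]2[O:3]1`: N6 carries an allyl group, and it also holds O3 and the methylene end C7. The allyl chain is joined to N6 through its own methylene, and its double bond lies one carbon out from there. Formal charges: plus on N6, minus on O3, and O3 has no other substituent. C7 bears two hydrogens and is bonded to nothing else beyond N6. In the other molecule, `[CH:1]1=[CH:9]C1`, C9 and C1 are the two ends of the double bond. Each has one hydrogen, and both are bonded to the same methylene, which closes a ring of three carbons. That methylene is the one group next to both reacting carbons. C9 and C1 carry identical substituents as drawn, and the labels are what tells them apart.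

As drawn, from left to right, this step is a 1,3-dipolar cycloaddition of a nitrone to an alkene.

Notes on the atoms, for later. The reacting stretch of the nitrone is C7, N6 and O3; the reacting stretch of the alkene is C9 and C1. Two bonds form: C7-C9 and O3-C1. C7-N6 drops to a single bond. C9-C1 drops to a single bond. N6-O3 is drawn single on both sides, and the formal charges on N6 and O3 are absent from the product. No bond is drawn as broken.

The product is `C=CC[N:6]1[CH2:7][C@@H:9]2C[C@@H:1]2[O:3]1`. Reading it atom by atom: N6, C7, C9, C1 and O3 are now linked in one ring, and C9-C1 is shared with the ring of three carbons, whose methylene stays bonded to both. C7 is now a ring methylene between N6 and C9. O3 is bonded to N6 and C1. C9 and C1 each keep their one hydrogen and are drawn with a defined configuration. N6 still bears the allyl group, with its double bond drawn unchanged. At the saddle point the reacting atoms form a ring of five atoms, and its shape is exo. From that saddle point a path was followed down to both ends. How far have C7-C9 and O3-C1 come there, and where does that stand among steps of this class?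

At B3LYP-D3(BJ)/def2-SVP in the gas phase: electronic energies, counted from the complex of the two partners; a bond's progress is the share made of its change in Wiberg bond order between the path's two ends. The step has a barrier of 5.0 kcal/mol and a reaction energy of -50.9 kcal/mol. At the saddle point C7-C9 measures 2.32 Å (bond order 0.27) and O3-C1 measures 2.23 Å (bond order 0.25). 25%: so far, on the mean, the two forming bonds have come at the saddle point; over 415 steps of the class, computed alike, the median is 39%, and the middle eight tenths run from 30% to 42%: this step lies under the lower end of that span. These steps split at their median reaction energy, -20.9 kcal/mol: the more downhill half has its saddle points at a median of 37%, the other half at 41%: in this class the bonds have come less far at the saddle points of the more downhill steps; this step is of the more downhill half. Three classes, computed alike and ordered by their median reaction energies, each with that median and, behind it, the median of how far the bonds have come at its saddle points: 65 steps of the kind a loss of carbon dioxide from a dioxazolone to an isocyanate (the Lossen type): -46.0 kcal/mol, 45%; this step's own class, 415 steps: -20.9 kcal/mol, 39%; 54 steps of the kind an ester pyrolysis (syn elimination of an acid from a carboxylic or carbonic ester): +9.6 kcal/mol, 53%. A next step of this step's class has 9 points to allow for around the class's median: eight of ten or more of its steps keep within that; less far the more downhill that next step is.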